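In `C[c:3]1[n:1][n:5](-c2cccc(Cl)c2)[c:2](=O)[o:7]1>>C[C:3]#[N+:1][N-:5]c1cccc(Cl)c1.O=[C:2]=[O:7]`, which of C3-O7, N5-C2, C3-N1 and C2-O7 must break, which must gain bond multiplicity, and how is the barrier of this step corrected?

As drawn, from left to right, this step is a loss of carbon dioxide from a 1,3,4-oxadiazol-2(3H)-one to a nitrile imine.

The bonds to break are C3-O7 and N5-C2, and between atoms that start apart no new bond has to be made. The reactant `C[c:3]1[n:1][n:5](-c2cccc(Cl)c2)[c:2](=O)[o:7]1` holds a five-membered ring and carries no formal charge. Its ring runs from C3 through N1, N5, C2 and O7 back to C3. C3 carries the methyl group and is drawn with a double bond to N1 and a single bond to O7. N1 bears no substituent and is joined by a single bond to N5. N5 carries the chlorophenyl group, whose chlorine stands meta to the ring carbon bonded to N5. C2 carries the exocyclic carbonyl oxygen and is single-bonded to N5 and O7.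

C3-O7 breaks and N5-C2 breaks, so the ring opens at two places and gives two fragments. One fragment holds C2, O7 and the carbonyl oxygen. C2-O7 rises to a double bond, and C2 now bears a double bond to each oxygen in `O=C=O`, which has no formal charge. The other fragment is the open chain of C3, N1 and N5 in `C[C:3]#[N+:1][N-:5]c1cccc(Cl)c1`. C3-N1 rises to a triple bond. N1 now bears a formal positive charge, and N5 bears a formal negative charge beside its chlorophenyl group. N1-N5 is drawn as a single bond on both sides of the reaction.

Counted from the reactant at its lowest located minimum; in this class one molecule passes through the saddle point; all at B3LYP-D3(BJ)/def2-SVP in the gas phase, the geometries and harmonic frequencies too. Vibrations keep half a quantum each even at absolute zero: the zero-point energy; its change on the way to the saddle point goes into the barrier. A correction of -3.6 kcal/mol leads from 53.8 kcal/mol in electronic energy to 50.2 kcal/mol with zero-point energy. Four in five of 83 counted reactions of the class show a correction from -3.6 kcal/mol to -3.0 kcal/mol, median -3.3 kcal/mol. A margin of 0.3 kcal/mol around the electronic barrier less 3.3 kcal/mol took in at least four in five of these reactions: keep it for a further reaction. Here: 50.5 kcal/mol with the median correction, 50.2 kcal/mol by the calculation: 0.3 kcal/mol apart, inside the margin.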